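Two bonds have to be made in the step on our board, `CO[c:5]1o[cH:9][cH:3][cH:1]1.Clc1ccccc1[CH:4]=[O:8]>>CO[C@@:5]12O[C@@H:9]([CH:3]=[CH:1]1)[O:8][C@H:4]2c1ccccc1Cl`: C5-C4 and C9-O8. Let us read the labels. C5 is the ring carbon that carries the methoxy group, next to the ring oxygen, and C9 is the ring carbon on the other side of that oxygen. C4 is the aldehyde carbon on the chlorophenyl ring, and O8 is its oxygen, so the aldehyde carbon and oxygen come to bridge C5 and C9. In the same step, C4-O8 drops to a single bond, C5-C1 and C3-C9 each drop to a single bond, and C1-C3 rises to a double bond.

The step drawn here, read from left to right, is a hetero-Diels-Alder reaction of a diene with a heterodienophile.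

We have one set of structures for all that comes now: the saddle point and the minima on both sides were optimised at B3LYP-D3(BJ)/def2-SVP. At that saddle point the reacting atoms form a ring of six atoms, and its shape is endo. Every other level we take up today is a single point on those structures.

So what do we want to know? How high is the barrier at the level of the geometry, and where do the products lie against the separated molecules? How far does each number differ from one level to the next?

Unless the sentence names something else, read every energy as electronic energy at B3LYP-D3(BJ)/def2-SVP in the gas phase and every barrier as measured from the separated molecules.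

We start with the level of the geometry. The calculation gives a 21.2 kcal/mol barrier at B3LYP-D3(BJ)/def2-SVP in the gas phase, in electronic energy, above the separated molecules. For the two sides of the step, we write down a 5.3 kcal/mol reaction energy at B3LYP-D3(BJ)/def2-SVP in the gas phase, in electronic energy, between the separate, relaxed molecules of the two sides.

Now we keep the functional of the geometry and change the basis set. This single point has a 25.3 kcal/mol barrier at B3LYP-D3(BJ)/def2-TZVP//B3LYP-D3(BJ)/def2-SVP in the gas phase, in electronic energy, above the separated molecules. Beneath it we note a 9.7 kcal/mol reaction energy at B3LYP-D3(BJ)/def2-TZVP//B3LYP-D3(BJ)/def2-SVP in the gas phase, in electronic energy, between the separate, relaxed molecules of the two sides. From B3LYP-D3(BJ)/def2-SVP to B3LYP-D3(BJ)/def2-TZVP//B3LYP-D3(BJ)/def2-SVP the barrier, counted from the separated molecules, rises by 4.1 kcal/mol; both barriers are in electronic energy in the gas phase.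

Next comes a second functional, with two basis sets. The first entry is a 20.2 kcal/mol barrier at M06-2X/6-31G(d)//B3LYP-D3(BJ)/def2-SVP in the gas phase, in electronic energy, above the separated molecules. The same single point yields a -2.4 kcal/mol reaction energy at M06-2X/6-31G(d)//B3LYP-D3(BJ)/def2-SVP in the gas phase, in electronic energy, between the separate, relaxed molecules of the two sides. With the other basis set we write a 24.2 kcal/mol barrier at M06-2X/def2-TZVP//B3LYP-D3(BJ)/def2-SVP in the gas phase, in electronic energy, above the separated molecules. Alongside it stands a 2.5 kcal/mol reaction energy at M06-2X/def2-TZVP//B3LYP-D3(BJ)/def2-SVP in the gas phase, in electronic energy, between the separate, relaxed molecules of the two sides. From B3LYP-D3(BJ)/def2-SVP to M06-2X/def2-TZVP//B3LYP-D3(BJ)/def2-SVP the barrier, counted from the separated molecules, rises by 3.0 kcal/mol; both barriers are in electronic energy in the gas phase.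

One functional remains, on the basis set of the geometry. This final single point comes out at a 17.6 kcal/mol barrier at PBE0-D3(BJ)/def2-SVP//B3LYP-D3(BJ)/def2-SVP in the gas phase, in electronic energy, above the separated molecules. Its entry for the two sides is a -2.2 kcal/mol reaction energy at PBE0-D3(BJ)/def2-SVP//B3LYP-D3(BJ)/def2-SVP in the gas phase, in electronic energy, between the separate, relaxed molecules of the two sides. From B3LYP-D3(BJ)/def2-SVP to PBE0-D3(BJ)/def2-SVP//B3LYP-D3(BJ)/def2-SVP the barrier, counted from the separated molecules, falls by 3.6 kcal/mol; both barriers are in electronic energy in the gas phase.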